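Reading the drawings first. In `CC/[N:2]=[CH:6]/[N:8](C)[C:3](C)=O` an ethyl group sits on N2, a methyl group and the acetyl group, attached through C3, sit on N8, and C6 carries a hydrogen between the two nitrogens. The whole step as drawn is `CC/[N:2]=[CH:6]/[N:8](C)[C:3](C)=O>>CC[N:2](/[CH:6]=[N:8]/C)[C:3](C)=O`: the acetyl group moves from N8 to N2. C3-N2 forms, C3-N8 breaks, N8-C6 rises to a double bond and C6-N2 drops to a single bond. The other member is `CC/[N:2]=[C:6](\c1cccnc1)[N:8](C)[C:3](C)=O>>CC[N:2](/[C:6](c1cccnc1)=[N:8]/C)[C:3](C)=O`, with the same reacting atoms and a 3-pyridyl ring on C6 in place of the hydrogen. C6 is bonded to both N2 and N8, and it neither gains nor loses a bond to C3 in either member.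

From these structures the forecaster expected the hydrogen member to have the lower barrier. It reasoned that a ring on C6 would twist out of the amidine plane at the transition state and would lose its conjugation there. The forecaster thought the electron-poor ring would drain electron density from N2 and would weaken its attack on C3. It argued that a hydrogen would do neither of these things. It expected the effect to be limited, since the ring would sit one bond away from the nitrogens bonding to C3.

The level is ωB97M-V/def2-TZVP//B3LYP-D3(BJ)/def2-SVP in the gas phase and the energies are given in electronic energy, unless something else is named; a barrier is counted from the reactant at its lowest located minimum. The blind forecast that the hydrogen member would have the lower barrier does not hold: the barrier in electronic energy above the reactant at its lowest located minimum at ωB97M-V/def2-TZVP//B3LYP-D3(BJ)/def2-SVP in the gas phase for the 3-pyridyl member, 31.5 kcal/mol, is lower than that for the hydrogen member, 41.6 kcal/mol. On the size of the gap, the blind forecast of 2.5 kcal/mol for the gap by which the hydrogen member would lie below the other, both barriers taken in electronic energy above the reactant at its lowest located minimum at ωB97M-V/def2-TZVP//B3LYP-D3(BJ)/def2-SVP in the gas phase, came out 12.6 kcal/mol too large. Set side by side, the barrier in electronic energy above the reactant at its lowest located minimum at ωB97M-V/def2-TZVP//B3LYP-D3(BJ)/def2-SVP in the gas phase of the 3-pyridyl member lies 10.1 kcal/mol below that of the hydrogen member.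

Now the transition states of the two members. Bond orders are Wiberg bond orders in the IAO basis and charges are IAO charges, at B3LYP-D3(BJ)/def2-SVP. The group on C6 flanks N2 and N8, and the next bonds to ask about are C3-N2 and C3-N8. C3-N2 and C3-N8 are about equally far along at the transition state of the hydrogen member, and C3-N2 and C3-N8 are about equally far along at the transition state of the 3-pyridyl member. Across the pair, the two members are about the same in the share of its change in bond order that C3-N2 has made, the share of its change in bond order that C3-N8 has made, the charge on C3, the charge on N8 and the charge on N2, all at the transition state. For the position on the path, the transition state is central in both members.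

The step ends with the acetyl group on N2, and for that end point the reaction energy in electronic energy between the separate, relaxed molecules of the two sides at ωB97M-V/def2-TZVP//B3LYP-D3(BJ)/def2-SVP in the gas phase for the hydrogen member, -0.5 kcal/mol, and that for the 3-pyridyl member, -0.6 kcal/mol, are about the same. For the last comparison, the barrier in electronic energy above the reactant at its lowest located minimum at B3LYP-D3(BJ)/def2-SVP in the gas phase for the 3-pyridyl member, 30.2 kcal/mol, is lower than that for the hydrogen member, 40.8 kcal/mol.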